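`C1CO[B:7]([CH2:2][CH:3]=[CH2:5])O1.FC(F)(F)[CH:9]=[O:4]`

C5-C9, B7-O4 and C2-B7 are the bonds to watch today, and you can read all three off the reaction as drawn: `C1CO[B:7]([CH2:2][CH:3]=[CH2:5])O1.FC(F)(F)[CH:9]=[O:4]>>FC(F)(F)[C@H:9]([CH2:5][CH:3]=[CH2:2])[O:4][B:7]1OCCO1`. As drawn, from left to right, this step is an allylboration of an aldehyde. What do you have on the left? The boron compound `[CH2:5]=[CH:3][CH2:2][B:7]1OCCO1` holds B7 in a five-membered ring, which runs from boron through an oxygen, two methylene carbons and a second oxygen back to boron. The third neighbour of B7 is C2, a methylene carbon. C2 is bonded to C3, which bears one hydrogen, and C3 is double-bonded to C5, a methylene end. You are looking at an allyl group on boron, with C5 at its open end. And the partner? The aldehyde `[O:4]=[CH:9]C(F)(F)F` has C9 double-bonded to O4, and C9 also bears one hydrogen and the trifluoromethyl group. The three fluorines all stand on the carbon right next to C9, the atom that receives the new carbon-carbon bond.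

Which bonds change? Two bonds form: C5-C9 joins the open end of the allyl group to the aldehyde carbon, and B7-O4 joins boron to the aldehyde oxygen. One bond breaks: C2-B7 is lost. Three more change their order: C3-C2 rises to a double bond, C5-C3 drops to a single bond, and O4-C9 drops to a single bond.

What stands on the right? The product is `[CH2:2]=[CH:3][CH2:5][C@H:9]([O:4][B:7]1OCCO1)C(F)(F)F`. C9 now bears four different groups, namely hydrogen, the trifluoromethyl group, O4 and C5, and it is drawn as a stereocentre with one defined configuration. The allyl chain has turned round: C5 is now the methylene carbon on C9, C3 comes next, and C2 is the methylene end of the new double bond. O4 links C9 to B7, and B7 stays in its five-membered ring, now with three oxygens on boron.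

What joins the two sides? Go round the labels C2, C3, C5, C9, O4, B7 and back to C2: at the saddle point these reacting atoms form a ring of six atoms, a chair.

How far a bond has come means the share that it has made of its change in Wiberg bond order between the path's two ends; energies are electronic, at B3LYP-D3(BJ)/def2-SVP, in the gas phase, counted from the complex of the two partners. The barrier comes to 8.0 kcal/mol, the reaction energy to -43.0 kcal/mol. The saddle point in numbers: C5-C9 2.45 Å (bond order 0.21), B7-O4 1.71 Å (bond order 0.49) and C2-B7 1.65 Å (bond order 0.80). There the three forming and breaking bonds have come 26% of their way on the mean; in its class, 67 steps computed alike, the median is 38% and eight of ten lie between 29% and 45%: this step lies under the lower end of that span. Of these steps the half with a reaction energy of -36.4 kcal/mol or under has its saddle points at a median of 34%, the other half at 43%: in this class the bonds have come less far at the saddle points of the more downhill steps; this step is of the more downhill half. Three classes, computed alike and ordered by their median reaction energies, each with that median and, behind it, the median of how far the bonds have come at its saddle points: this step's class, 67 steps: -36.4 kcal/mol, 38%; a 1,3-dipolar cycloaddition of a diazo compound to an alkene, 657 steps: -23.3 kcal/mol, 34%; a loss of carbon monoxide from a pyrrole-2,3-dione to an imidoylketene, 49 steps: +39.7 kcal/mol, 75%. At the more reliable ωB97M-V/def2-TZVP the median reaction energy for the 1,3-dipolar cycloaddition of a diazo compound to an alkene would be about -31 kcal/mol in place of -23.3 kcal/mol. At ωB97M-V/def2-TZVP the median reaction energy for the loss of carbon monoxide from a pyrrole-2,3-dione to an imidoylketene would be about +31 kcal/mol in place of +39.7 kcal/mol.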